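`C[Si](C)(C)/[C:6](=[CH:7]/[O:8][C:2](C)=O)[C:5](C)=[O:3]>>C[Si](C)(C)/[C:6]([CH:7]=[O:8])=[C:5](\C)[O:3][C:2](C)=O`

`CC(C)C/[C:6](=[CH:7]/[O:8][C:2](C)=O)[C:5](C)=[O:3]>>CC(C)C/[C:6]([CH:7]=[O:8])=[C:5](\C)[O:3][C:2](C)=O`

Taken from left to right as drawn, the one reaction is a 1,5-shift of an acyl group between the two oxygens of an enol ester of a 1,3-dicarbonyl compound and so is the other.

The trimethylsilyl member and the isobutyl member share one frame: the chain O8, C7, C6, C5, O3, with a methyl group on C5 and an acetyl group whose carbonyl carbon is C2. On the left-hand side of each reaction, the acetyl group stands on O8, and C5 is a ketone carbon with O3 as its carbonyl oxygen. On the right-hand side, the acetyl group stands on O3, and C7 is an aldehyde carbon with O8 as its carbonyl oxygen. For both reactions, the right-hand side has the new bond O3-C2, and O8-C2 is gone. C5-C6 rises to a double bond and C7-O8 rises to a double bond, while O3-C5 drops to a single bond and C6-C7 drops to a single bond. The one group changed is the substituent on C6: trimethylsilyl, bound through silicon, in the trimethylsilyl member, and isobutyl, bound through its methylene carbon, in the isobutyl member. On both sides, this group stands on C6, an atom at one end of C5-C6 and of C6-C7. C6 itself lies two bonds from O3 and two bonds from O8.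

Which member has the lower, that is the more negative, reaction energy is said only for differences above 1.0 kcal/mol; the same structures, optimised at B3LYP-D3(BJ)/def2-SVP, are used for both kinds of energy, and the harmonic frequencies come from that level; both reaction energies are defined alike: the difference between the reactant and the product, each at its lowest located minimum, with the left-hand side subtracted; neither the level nor the medium changes: each number is a reaction energy at B3LYP-D3(BJ)/def2-SVP in the gas phase; the zero-point-corrected energy of a molecule is its electronic energy together with what its harmonic vibrations hold at absolute zero.

In electronic energy, 7.9 kcal/mol is computed as the reaction energy of the trimethylsilyl member, 3.1 kcal/mol as that of the isobutyl member, so that the isobutyl member lies 4.8 kcal/mol lower.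

The trimethylsilyl member's reaction energy in the zero-point-corrected energy amounts to 7.5 kcal/mol, the isobutyl member's to 2.8 kcal/mol; the difference comes to 4.7 kcal/mol, and the lower value belongs to the isobutyl member.

Subtracting the trimethylsilyl member's reaction energy from the isobutyl member's gives the energy of a formal exchange: the isobutyl member's reaction forwards, the trimethylsilyl member's backwards.

The trimethylsilyl member's reaction energy shifts by -0.4 kcal/mol between electronic energy and the zero-point-corrected energy; the isobutyl member's shifts by -0.3 kcal/mol; with its sign, the difference is -4.8 kcal/mol before and -4.7 kcal/mol after the change, 0.1 kcal/mol apart.

The count for this class covers 294 pairs built from 224 reactions: a pair's difference changes by a median of 0.1 kcal/mol, against 0.3 kcal/mol for a reaction energy alone, both as sizes; in eight pairs out of ten the change is 0.3 kcal/mol or less; of 76 pairs with a lower member in electronic energy, that member is still the lower in the zero-point-corrected energy in 69, the other one in none, and the call is too close in 7; this pair is part of that count.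

Looking ahead to the next pair of this class, take the difference as it stands in electronic energy and use that value in the zero-point-corrected energy: eight pairs out of ten stay within 0.3 kcal/mol; in 69 of the 76 ranked pairs the lower member stays the same; one reaction energy alone shifts by 0.3 kcal/mol in the median, at least double the 0.1 kcal/mol of a difference; the counts compare one setting with the other and give no verdict on the harmonic treatment.

For this pair the rule is off by 0.1 kcal/mol, a miss within the 0.3 kcal/mol that covers eight pairs in ten; in electronic energy as in the zero-point-corrected energy, the lower reaction energy belongs to the isobutyl member.

How often such an estimate holds was counted on some computed cases of the class; for further cases it may hold less often.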